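`C[S@:3](=O)[O:2][CH2:9][C:5]#[C:1]c1ncco1`

C1-S3 has to be made and C9-O2 has to be broken in `C[S@:3](=O)[O:2][CH2:9][C:5]#[C:1]c1ncco1>>C[S@:3](=O)(=[O:2])[C:1](c1ncco1)=[C:5]=[CH2:9]`. The step drawn here, read from left to right, is a [2,3] rearrangement of a propargyl sulfinate to an allenyl sulfone. On the left stands the sulfinate `C[S@:3](=O)[O:2][CH2:9][C:5]#[C:1]c1ncco1`, whose sulfur, S3, carries a methyl group, a doubly bonded oxygen and O2, and O2 is tied to the methylene carbon C9. C9 is joined to C5, and C5 is triply bonded to C1, which bears the oxazole ring. That ring has five members and is attached through the carbon lying between its nitrogen and its oxygen. On the right stands the sulfone `[CH2:9]=[C:5]=[C:1](c1ncco1)[S:3](C)(=O)=[O:2]`, whose sulfur carries the methyl group, two doubly bonded oxygens and the carbon C1. The new bond C1-S3 joins the two ends of the chain S3, O2, C9, C5, C1, and the lost bond C9-O2 lies inside that chain. S3 has three substituents in the sulfinate and four in the sulfone. O2-S3 rises to a double bond, and C5-C9 rises to a double bond. C1-C5, drawn triple in the sulfinate, is drawn double in the sulfone. C5 stands between two double bonds in the allene unit, and C9 is its terminal methylene. Both levels are run on one set of geometries, from B3LYP-D3(BJ)/def2-SVP; the comparison is of electronic energies in the gas phase; a reaction energy is the difference between the reactant and the product, each at its lowest located minimum. For this step the calculation gives a reaction energy of -10.0 kcal/mol at M06-2X/def2-TZVP and of -13.4 kcal/mol at ωB97M-V/def2-TZVP; that is a shift of -3.4 kcal/mol. For this class (78 counted steps), the median shift is -3.1 kcal/mol and eight of ten fall between -3.6 kcal/mol and -2.5 kcal/mol; among those counted, this step lies inside that span. Given a further step of the class, the reaction energy at ωB97M-V/def2-TZVP is estimated as the one at M06-2X/def2-TZVP less 3.1 kcal/mol, allowing 0.6 kcal/mol, that span's farthest reach from its median; the margin is on the shift between the two levels alone, not on how accurate either level is. On this step: -10.0 kcal/mol less 3.1 kcal/mol gives -13.1 kcal/mol, against -13.4 kcal/mol at ωB97M-V/def2-TZVP, a gap of 0.3 kcal/mol, inside the margin.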